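What sits on the reacting atoms? In `c1cc([C:6]([CH:7]=[C:4]=[O:1])=[O:5])ccn1` a 4-pyridyl group stands on C6, the carbon that carries the carbonyl oxygen O5 and is joined to C7, and C7 is joined to the ketene carbon C4. In `Fc1c(F)c(F)c([C:6]([CH:7]=[C:4]=[O:1])=[O:5])c(F)c1F` a pentafluorophenyl group stands on that same C6. The partner in both reactions is the alkyne `CO[C:3]#[CH:10]`, with a methoxy group on C3 and a hydrogen on C10.

What do the two molecules make? The reaction as drawn for the 4-pyridyl member is `c1cc([C:6]([CH:7]=[C:4]=[O:1])=[O:5])ccn1.CO[C:3]#[CH:10]>>CO[c:3]1[o:5][c:6](-c2ccncc2)[cH:7][c:4](=[O:1])[cH:10]1`. O5-C3 and C4-C10 are the new bonds, and they close the ring of the product. In the same step O5-C6 and C4-C7 drop to single bonds, C3-C10 drops from a triple to a double bond and C6-C7 rises to a double bond. The varied group therefore stands on an atom that gets no new neighbour, directly next to O5, which does.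

What might such a change do? The forecaster reasoned that an aryl group on C6 pulling density out of the carbonyl should lower the barrier. It reasoned that both groups would withdraw density, the 4-pyridyl group through conjugation and the pentafluorophenyl group by induction through its five fluorines. The forecaster pictured the ortho fluorines twisting that ring out of the carbonyl plane. In the forecaster's view the inductive pull would survive this twist and would stabilize the negative charge building on O5 more directly. The forecaster expected the pentafluorophenyl member to have the somewhat lower barrier, and it judged the gap to be limited because the aryl group lay one atom removed from the forming bond.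

Barriers are counted from the separated molecules; unless something else is named they are given in electronic energy, in the gas phase, at ωB97M-V/def2-TZVP//B3LYP-D3(BJ)/def2-SVP. The blind forecast that the pentafluorophenyl member would have the lower barrier holds: the barrier in electronic energy above the separated molecules at ωB97M-V/def2-TZVP//B3LYP-D3(BJ)/def2-SVP in the gas phase for the 4-pyridyl member, 9.0 kcal/mol, is higher than that for the pentafluorophenyl member, 7.7 kcal/mol. On the size of the difference, the blind forecast of 1.5 kcal/mol for the gap by which the pentafluorophenyl member would lie below the other, both barriers taken in electronic energy above the separated molecules at ωB97M-V/def2-TZVP//B3LYP-D3(BJ)/def2-SVP in the gas phase, came out 0.2 kcal/mol too large, which counts as a hit. From one member to the other, the barrier in electronic energy above the separated molecules at ωB97M-V/def2-TZVP//B3LYP-D3(BJ)/def2-SVP in the gas phase of the 4-pyridyl member lies 1.3 kcal/mol above that of the pentafluorophenyl member.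

How far has each new bond come at the saddle point? By bond order is meant the Wiberg bond order in the IAO basis, at B3LYP-D3(BJ)/def2-SVP. O5-C3 is the new bond beside the varied group, and C4-C10 is its counterpart at the other end of the ring. At the transition state of the pentafluorophenyl member, O5-C3 is less advanced than C4-C10, and C4-C10 is further along than O5-C3 at the transition state of the 4-pyridyl member. The two members are about the same in the mean share of their change in bond order that the two forming bonds have made, the share of its change in bond order that O5-C3 has made, the share of its change in bond order that C4-C10 has made and the synchronicity, all at the transition state. As for the place of the saddle point along the path, the transition state is early in both members.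

Where does the step end? The reaction energy in electronic energy between the separate, relaxed molecules of the two sides at ωB97M-V/def2-TZVP//B3LYP-D3(BJ)/def2-SVP in the gas phase for the pentafluorophenyl member, -71.3 kcal/mol, and that for the 4-pyridyl member, -71.4 kcal/mol, are about the same.

How high are the two barriers with the method that supplied the geometries? The barrier in electronic energy above the separated molecules at B3LYP-D3(BJ)/def2-SVP in the gas phase for the pentafluorophenyl member, 1.2 kcal/mol, and that for the 4-pyridyl member, 2.1 kcal/mol, are about the same.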